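`FC(F)(F)c1ccc(/[CH:8]=[CH:4]\[CH2:2][O:1][C:3](C(F)(F)F)=[NH:7])cc1`

A trifluoromethyl group sits on C3 and another sits on the aryl ring, para to C8, in the step drawn as `FC(F)(F)c1ccc(/[CH:8]=[CH:4]\[CH2:2][O:1][C:3](C(F)(F)F)=[NH:7])cc1>>FC(F)(F)c1ccc([C@H:8]([NH:7][C:3](C(F)(F)F)=[O:1])[CH:4]=[CH2:2])cc1`. As drawn, from left to right, this step is a [3,3]-sigmatropic rearrangement of an allylic imidate to an amide (the Overman type). The reactant is an allylic imidate: C3 is bonded to O1 by a single bond and to N7 by a double bond, and N7 bears one hydrogen. O1 is joined to the methylene carbon C2, and C2 to C4. C4 and C8 share a double bond drawn cis, with C2 on one end and the aryl ring on the other, and each of these two alkene carbons bears one hydrogen. The atoms N7, C3, O1, C2, C4 and C8 make up an open chain of six atoms in the reactant, with N7 and C8 at its ends. The bond N7-C8 forms between these ends, and O1-C2 breaks in the same step. C3-O1 rises to a double bond and N7-C3 drops to a single bond. C2-C4 rises to a double bond and C4-C8 drops to a single bond. The product is an amide in which N7 stands between the carbonyl carbon C3 and C8. C8 carries N7, the aryl ring, one hydrogen and a vinyl group made of C4 and C2, with C2 as the methylene end. C8 is a stereocentre in the product, drawn as one enantiomer. A barrier is counted from the reactant at its lowest located minimum; the level is B3LYP-D3(BJ)/def2-SVP throughout, and the kind of energy is electronic; the geometries are those optimised in the gas phase, and a solvent model enters by single-point energies on them. For this step a barrier of 33.6 kcal/mol in the gas phase stands beside one of 32.8 kcal/mol in a conductor-like polarizable continuum model of toluene: the change of medium shifts the barrier by -0.8 kcal/mol. Looking at all 395 counted steps of this class, the barrier shifts by a median of -1.0 kcal/mol, in eight of ten steps by -1.7 kcal/mol to -0.2 kcal/mol; this step is one of the counted; it lies within that span. If a further step of this class is in question, take 1.0 kcal/mol off its barrier in the gas phase to estimate the one in the conductor-like model of toluene, plus or minus 0.8 kcal/mol, the span's greatest distance from the median; the margin is as wide as the shift scatters in the class and says nothing of a model's accuracy; with 0.8 kcal/mol of margin on 1.0 kcal/mol, eight cases of ten share the sign of the shift, while its size runs from -1.7 kcal/mol to -0.2 kcal/mol. For the step at hand, 33.6 kcal/mol less 1.0 kcal/mol gives 32.6 kcal/mol; computed in the conductor-like model of toluene, the barrier is 32.8 kcal/mol; the two lie 0.2 kcal/mol apart, inside the margin; with nothing taken off the gap would be 0.8 kcal/mol.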